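Two rival paths start from one ring skeleton, the four-membered ketone `CC[C@H:6]1[C:8](=O)[CH:3]=[C:5]1c1ccccc1`, drawn for the second path with the opposite configuration at C6 as `CC[C@@H:6]1[C:8](=O)[CH:3]=[C:5]1c1ccccc1`. These two drawings are mirror images, and either enantiomer can take either path. The ring holds four carbon atoms: C8, which bears the carbonyl oxygen; C3, which bears a hydrogen; C5, which bears the phenyl group and is double-bonded to C3; and C6, which bears the ethyl group and a hydrogen and is joined to both C5 and C8. What differs between the paths is not the list of bonds. On each path C8-C6 breaks, and the ring opens to a chain that runs from C6 through C5 and C3 to C8, with the oxygen at its end. In the same step C3-C5 drops to a single bond, C5-C6 rises to a double bond and C8-C3 rises to a double bond, which leaves a ketene unit on the chain. The paths therefore differ by name, and the name comes from the new alkene. The path to `CC/[CH:6]=[C:5](\[CH:3]=[C:8]=O)c1ccccc1` is the E-alkene path, and the path to `CC/[CH:6]=[C:5](/[CH:3]=[C:8]=O)c1ccccc1` is the Z-alkene path. The two products differ in how the ethyl group on C6 and the phenyl group on C5 stand across the double bond C5-C6.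

Three questions are open. How far has the breaking bond come at each transition state? How high is each barrier, and which path has the lower one? How do the two products compare in energy with the ring?

Throughout, bond orders are Wiberg bond orders in the IAO basis, at B3LYP-D3(BJ)/def2-SVP. On the way from the ring to the saddle point of the first path, C8-C6 stands at 59% of its change in bond order at the E-alkene transition state. For the energies, energies are given in electronic energy at ωB97M-V/def2-TZVP//B3LYP-D3(BJ)/def2-SVP in the gas phase, unless something else is named, and a barrier is counted from the reactant at its lowest located minimum. The E-alkene path has a barrier on the E-alkene path of 28.5 kcal/mol in electronic energy above the reactant at its lowest located minimum at B3LYP-D3(BJ)/def2-SVP in the gas phase. The second path opens the same ring bond, and at its saddle point C8-C6 stands at 56% of its change in bond order at the Z-alkene transition state. The Z-alkene path has a barrier on the Z-alkene path of 25.9 kcal/mol in electronic energy above the reactant at its lowest located minimum at B3LYP-D3(BJ)/def2-SVP in the gas phase.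

Now the verdict on the two paths. The Z-alkene path is favoured over the E-alkene path, of the paths computed. As for the gap between them, going from the E-alkene path to the Z-alkene path lowers the barrier in electronic energy above the reactant at its lowest located minimum at ωB97M-V/def2-TZVP//B3LYP-D3(BJ)/def2-SVP in the gas phase by 2.5 kcal/mol, from 31.3 kcal/mol to 28.8 kcal/mol.

What sets the two transition states apart? The breaking bond is the place to look. The share of its change in bond order that C8-C6 has made at the E-alkene transition state, 59%, and that at the Z-alkene transition state, 56%, are about the same. Where does each saddle point stand along its own path? The transition state is central in both paths. That leaves the open-chain products, set against the ring. The reaction energy in electronic energy between the reactant and the product, each at its lowest located minimum at ωB97M-V/def2-TZVP//B3LYP-D3(BJ)/def2-SVP in the gas phase on the E-alkene path, 3.1 kcal/mol, and that on the Z-alkene path, 2.7 kcal/mol, are about the same.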